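A forecaster seeing only the structures would ask first where the radical goes. The reaction as drawn is `c1cc(COC(=O)Nc2ccc(cc2)C(=O)[S:4][CH2:5])ccc1.O=C(OC)[CH:9]=[CH2:3]>>O=C(OC)[CH:9][CH2:3][CH2:5][S:4]C(=O)c1ccc(NC(OCc2ccccc2)=O)cc1`. The step is an attack of a carbon radical on an alkene that carries an acceptor group. The forecaster reasoned that the radical at C5 would attack the unsubstituted terminus C3 of the methyl acrylate. That should leave a new radical at C9 beside the ester group.

How long should the forming bond be at the transition state? The forecaster reasoned that sulfur would give the radical some stabilisation through its lone pair. It thought the acyl group would draw away much of that lone pair density. The forecaster judged the step clearly exothermic, since a carbon-carbon sigma bond would replace a pi bond and the product radical would be delocalised into the ester group. It concluded that the transition state would be early, with a long forming bond.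

How high should the barrier be? The forecaster reasoned that the two partners would be bound to each other in the gas phase. It argued that part of this binding would have to be given up at the saddle point, and that this would raise the barrier above the intrinsic electronic value. The forecaster thought the free energy correction would add to this, because the tighter transition state would lose soft intermolecular modes.

Now the forming bond. In the calculation, the transition state has C5-C3 of length 2.24 Å in the transition structure. The guess of 2.29 Å for C5-C3 turned out 0.05 Å too long. The finished bond appears with C5-C3 at 1.54 Å at the product end of the path.

What of the neighbouring bonds? C3-C9 is the alkene bond of the methyl acrylate, and it turns into a single bond in the product. The computed structures show a C3-C9 length of 1.33 Å at the start of the path, C3-C9 measuring 1.36 Å at the saddle point and C3-C9 measuring 1.48 Å at the path's end. On the substrate side, the link from sulfur to the radical carbon shows an S4-C5 separation of 1.69 Å at the path's reactant end, S4-C5 measuring 1.72 Å in the transition state and S4-C5 measuring 1.81 Å at the product end.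

What energy is at stake? Barriers count from the two partners' complex, as gas-phase free energy (low modes treated after Grimme, 1 atm and 298 K). OrbMol v2 (a neural network potential) gave both energies and geometries. Overall this step has a -16.4 kcal/mol reaction energy between the two end minima.

One question remains, the height of the step. The addition faces an 11.0 kcal/mol barrier. The blind guess of 8.0 kcal/mol for the barrier lay 3.0 kcal/mol too low. A single conformer and arrangement of the partners was followed, and a lower one may exist. The potential imitates ωB97M-V in def2-TZVPD.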